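Student: How do I work out what this fragmentation costs and how its hydrogen transfer looks at the saddle point?

Here is the problem. Consider the reaction `C=[CH:7][CH:9](O)[NH:6][CH:5](C)[CH3:4]>>[H]/[N:6]=[CH:9]\O.C[CH:5]=[CH2:4].C=[CH2:7]`, in which one molecule gives three. The level is B3LYP-D3/TZVP in the gas phase and the energies are given in electronic energy, unless something else is named; a barrier is counted from the reactant as the data set optimised it on its own. The energies are the RGD1 data set's own, at B3LYP-D3/TZVP; the set assigned the saddle point to this reaction with a trained classifier and reports no path followed from it at a DFT level; bond orders and charges are ours, at B3LYP-D3(BJ)/def2-SVP on the data set's geometries. How high is the barrier, and which of the two bonds to the moving hydrogen, C4-H4 or C7-H4, is further along at the transition state?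

Now the solution. Read the reactant `C=[CH:7][CH:9](O)[NH:6][CH:5](C)[CH3:4]` as drawn. C9 carries a hydroxyl group, a vinyl group through C7, and the nitrogen N6. N6 in turn carries an isopropyl group through C5, and C4 is one of its methyl carbons, bearing H4. The products are `[H]/[N:6]=[CH:9]\O`, `[CH2:4]=[CH:5]C` and `C=[CH2:7]`. Setting the two sides next to each other gives the list of changes. C9-C7 breaks, which detaches the vinyl group. C5-N6 breaks, which detaches the isopropyl carbon from nitrogen. C4-H4 breaks and C7-H4 forms, which hands the hydrogen to the vinyl carbon and gives ethene. C5-C4 rises to a double bond in propene, and C9-N6 rises to a double bond in the nitrogen-containing product. Count the atoms involved: C7, H4, C4, C5, N6 and C9 form a ring of six atoms at the transition state.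

What does that ring look like at the saddle point? The geometry has C7-H4 at 1.19 Å and C4-H4 at 1.65 Å and C5-N6 at 1.63 Å and C9-C7 at 2.25 Å at the transition state. Where does the hydrogen stand between its two carbons? By distance, C7-H4 at the transition state, 1.19 Å, is shorter than C4-H4, 1.65 Å.

How far has each bond changed? A word on definitions: charges are IAO charges and bond orders are Wiberg bond orders in the IAO basis, at B3LYP-D3(BJ)/def2-SVP on the data set's geometries. On the two bonds to hydrogen: C7-H4 has made 71% of its change in bond order at the transition state, and C4-H4 has made 73% of its change in bond order. On the two bonds between heavy atoms: C9-C7 has made 72% of its change in bond order, and C5-N6 has made 25% of its change in bond order. Have all four bonds changed to the same extent? C7-H4, C4-H4 and C9-C7 are about equally far along at the transition state, while at the transition state, C5-N6 is less advanced than C9-C7. Where does the saddle point stand between the two sides? On average, the four forming and breaking bonds have made 60% of their change in bond order on average at the transition state, and this is a late transition state.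

How high is the climb? The calculation gives a barrier of 84.3 kcal/mol in electronic energy at B3LYP-D3/TZVP in the gas phase (above the reactant as the data set optimised it on its own). What do the three products cost against the reactant? The calculation gives a reaction energy of 29.2 kcal/mol in electronic energy at B3LYP-D3/TZVP in the gas phase (between the molecules of the two sides, each as the data set optimised it on its own). For the back reaction it gives a 55.1 kcal/mol reverse barrier in electronic energy at B3LYP-D3/TZVP in the gas phase (above the separate products, each as the data set optimised it on its own).

In short: a barrier of 84.3 kcal/mol in electronic energy at B3LYP-D3/TZVP in the gas phase (above the reactant as the data set optimised it on its own); C4-H4 and C7-H4 equally far along at the transition state.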